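What do the two ends of this chain become when they meet, and which bonds are new?

Begin with the groups on the drawing, `C/[N:2]=[CH:7]/[CH-:9][N+:8]#[C:1]c1ccc(C(F)(F)F)cc1>>C[n:2]1[cH:7][cH:9][n:8][c:1]1-c1ccc(C(F)(F)F)cc1`: a methyl group sits on N2, and a phenyl ring carrying a trifluoromethyl group para to its point of attachment sits on C1. The step drawn here, read from left to right, is a ring closure of a C-imidoyl nitrile ylide to an imidazole.

On the left stands an open chain that runs from N2 through C7, C9 and N8 to C1. N2 is doubly bonded to C7, which carries one hydrogen. C7 is singly bonded to C9, which carries one hydrogen and the formal negative charge. C9 is joined to N8, which bears the formal positive charge, and N8 is triply bonded to C1. N2 has two neighbours on this side, C7 and the methyl carbon, and C1 has two as well, N8 and a carbon of the phenyl ring.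

On the right stands an imidazole, a five-membered ring with two nitrogens. C1-N2 is the new bond, and it closes the ring; no bond is gone. N2 and C1 each have three neighbours on this side, while N8 has its two ring neighbours and nothing beyond them. In a drawing of the ring with localised bonds, C7-N2 drops to a single bond, C9-C7 rises to a double bond, and C1-N8 drops from triple to double. The two formal charges of the left side are absent on the right.

Both levels are run on one set of geometries, from B3LYP-D3(BJ)/def2-SVP; reaction energies are differences between the reactant and the product, each at its lowest located minimum; all energies are electronic energies in the gas phase. From B3LYP-D3(BJ)/def2-SVP to B3LYP-D3(BJ)/def2-TZVP this step's reaction energy goes from -58.7 kcal/mol to -56.1 kcal/mol: a shift of +2.6 kcal/mol. Within the class, over 77 counted steps, shifts run from +2.5 kcal/mol to +3.7 kcal/mol in eight cases of ten, with a median of +2.9 kcal/mol; this step, one of those counted, lies inside that span. As to a further step of the class, add 2.9 kcal/mol to its reaction energy at B3LYP-D3(BJ)/def2-SVP to estimate the one at B3LYP-D3(BJ)/def2-TZVP, with a margin of 0.8 kcal/mol, that span's farthest reach from its median; that margin is on the change of level alone. On this step: -58.7 kcal/mol plus 2.9 kcal/mol gives -55.8 kcal/mol, against -56.1 kcal/mol at B3LYP-D3(BJ)/def2-TZVP, 0.3 kcal/mol away, inside the margin; without the median shift the two values lie 2.6 kcal/mol apart. On the same geometries the more reliable ωB97M-V/def2-TZVP gives this step a reaction energy of -66.6 kcal/mol.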